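The chloro member: `C[N+:8]([CH-:1][C:4](Cl)=[CH2:6])=[CH2:3]>>C[N:8]1[CH:1]=[C:4](Cl)[CH2:6][CH2:3]1`. The fluoro member: `C[N+:8]([CH-:1][C:4](F)=[CH2:6])=[CH2:3]>>C[N:8]1[CH:1]=[C:4](F)[CH2:6][CH2:3]1`.

Taken from left to right as drawn, each of the two reactions is a 1,5-electrocyclisation of a C-vinyl azomethine ylide.

Chlorine in the chloro member, fluorine in the fluoro member: that is the single change between the two structures. On the left-hand side of each member stands an open chain: the methylene carbon C3 is double-bonded to N8, which carries the positive charge; N8 is joined to C1, which carries the negative charge; C1 is joined to C4; and C4 is double-bonded to the methylene carbon C6. On the right-hand side stands a neutral five-membered ring with one nitrogen. The bond that closes it, C3-C6, forms between the two methylene ends and has no counterpart on the left-hand side. C1-C4 rises to a double bond. N8-C3 and C4-C6 each drop to a single bond, and no pair of bonded atoms comes apart. The chlorine or fluorine stands on C4 on both sides: on an atom whose bonds change, and next to C6, one end of the new bond.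

The four reaction energies are electronic energies, computed at B3LYP-D3(BJ)/def2-SVP; lower means more negative or less positive, and a lower member is named only where the two differ by more than 1.0 kcal/mol; the structures of reactants and products were optimised once, in the gas phase, and both media use them; either member's reaction energy is a difference between the reactant and the product, each at its lowest located minimum: right-hand side less left-hand side.

The reaction energies in the gas phase are -36.3 kcal/mol (the chloro member) and -31.9 kcal/mol (the fluoro member); the difference comes to 4.4 kcal/mol, and the lower value belongs to the chloro member.

Taken in a conductor-like polarizable continuum model of toluene, the reaction energy is -35.1 kcal/mol in the chloro member's case and -30.6 kcal/mol in the fluoro member's, so that the chloro member lies 4.5 kcal/mol lower.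

On paper, the fluoro member's reaction forwards and the chloro member's backwards add up to an exchange, whose energy is the fluoro member's reaction energy less the chloro member's.

The shifts from the gas phase to the conductor-like model of toluene are +1.2 kcal/mol (the chloro member) and +1.3 kcal/mol (the fluoro member); the difference reads +4.4 kcal/mol in the gas phase and +4.5 kcal/mol in the conductor-like model of toluene and so changes by 0.1 kcal/mol.

For 154 counted pairs from 112 reactions of the class, 0.4 kcal/mol is the median size of a difference's change, 0.8 kcal/mol that of a reaction energy's shift; in eight pairs out of ten the change is 0.7 kcal/mol or less; 132 pairs can be ranked in the gas phase, and in the conductor-like model of toluene the ranking is unchanged in 125, reversed in none and lost, as too close, in 7; the pairs counted for the class include this pair.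

If a pair is a new one of this class, no correction is applied: the difference in the gas phase is taken over in the conductor-like model of toluene, and eight times out of ten that misses by 0.7 kcal/mol or less; the ranking is kept in 125 of 132 ranked pairs; a difference changes by 0.4 kcal/mol in the median, a reaction energy on its own shifts by 0.8 kcal/mol: at least twice as much; the accuracy of the continuum model is not what these counts test.

For this pair the rule is off by 0.1 kcal/mol, a miss within the 0.7 kcal/mol that covers eight pairs in ten; the ranking is the same both times: the chloro member lies lower in the gas phase and in the conductor-like model of toluene.

How often such an estimate holds was counted on some computed cases of the class; for further cases it may hold less often.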